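Question: what number is the barrier of this step, given that one saddle point can be quoted in several ways?

The reaction as drawn is `C1c2o[c:4](c([C@H](c3cc(NC(Nc4ccccc4)=O)ccc3)C3CC3)c(c2CCCCC1)=O)[O-:9].[CH3:2][Br:6]>>c1ccc(cc1[C@@H](c1c(c2CCCCCCc2o[c:4]1[O:9][CH3:2])=O)C1CC1)NC(Nc1ccccc1)=O.[Br-:6]`. O9 bears the formal negative charge and sits on C4. C4 also carries the ring oxygen, and its other ring neighbour holds the carbon that bears the cyclopropyl group. C2 carries three hydrogens and Br6. Between the two sides the bond O9-C2 forms and the bond C2-Br6 breaks. The change drawn is an SN2 attack on an alkyl halide by an aryloxide.

How high is the saddle point? To which kind of energy does that height belong, and from where is it counted?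

Throughout, counting starts at the separated molecules, with gas-phase electronic energy, except where stated. Both energies and geometries rest on OrbMol v2, a neural network potential. The calculation gives the step a 10.0 kcal/mol barrier above the isolated molecules, in electronic energy. The barrier belongs to a single starting conformer.

What does the move from electronic energy to free energy do to this number? The treatment of low modes after Grimme gives each vibration an entropy between that of a harmonic oscillator and that of a free rotor, closer to the rotor the softer the vibration, while zero-point energy and enthalpy stay harmonic. Free energy (low modes after Grimme, at 298 K and 1 atm) instead of electronic energy raises the barrier measured from the isolated molecules by 12.2 kcal/mol. Computed this way, the step has a 22.2 kcal/mol barrier above the separate molecules, in free energy.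

From where is the barrier counted? A step with two partners has two zeros open to it. The step also has an 18.1 kcal/mol barrier above the two partners' complex, in electronic energy. Counting from the partners' complex instead of the isolated molecules adds 8.1 kcal/mol to the electronic barrier. In free energy the same saddle point stands at a 20.2 kcal/mol barrier above the two partners' complex, in free energy. The potential approximates ωB97M-V/def2-TZVPD.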